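`COc1cc[n:9]cc1.C/C=C/[CH2:7][Cl:1]`

N9 is a ring nitrogen that carries no substituent, and the ring carbon across from it bears a methoxy group. C7 is a methylene carbon that holds Cl1. Its other neighbour is an alkene carbon, and the far end of that double bond carries a methyl group, trans to C7.

The reaction as drawn is `COc1cc[n:9]cc1.C/C=C/[CH2:7][Cl:1]>>C/C=C/[CH2:7][n+:9]1ccc(OC)cc1.[Cl-:1]`. N9-C7 forms and C7-Cl1 breaks in the same step. The product ring has a formal positive charge on N9, and Cl1 ends up as a chloride anion.

The step drawn here, read from left to right, is a Menshutkin-type alkylation of an azine at nitrogen by an alkyl halide.

What height of barrier might these structures suggest on their own? N9 should attack C7 from the side opposite Cl1 and displace chloride. The forecaster reasoned that the methoxy group would push electron density toward N9 and make it a better nucleophile than the nitrogen of the unsubstituted ring. The forecaster expected the neighbouring double bond to conjugate with C7 during the attack and to lower the barrier relative to a saturated primary chloride. Overall the barrier was expected to lie somewhat below that of a typical alkyl chloride.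

And what about the energy of the products? The forecaster reasoned that the polar continuum would stabilise the ions. The forecaster assumed that delocalization in the methoxy-bearing cation would push the reaction energy further down.

How high is the climb, then? An energy needs its terms first: barriers are counted from the separated molecules; unless something else is named they are given in electronic energy, in a conductor-like polarizable continuum model of acetonitrile, at ωB97M-V/def2-TZVP//B3LYP-D3(BJ)/ma-def2-SVP (with p functions on hydrogen); the geometries were optimised in that medium too. On those terms the calculation gives a barrier of 15.2 kcal/mol in electronic energy above the separated molecules at ωB97M-V/def2-TZVP//B3LYP-D3(BJ)/ma-def2-SVP (with p functions on hydrogen) in a conductor-like polarizable continuum model of acetonitrile. The blind forecast of 19.0 kcal/mol for the barrier in electronic energy above the separated molecules at ωB97M-V/def2-TZVP//B3LYP-D3(BJ)/ma-def2-SVP (with p functions on hydrogen) in a conductor-like polarizable continuum model of acetonitrile was 3.8 kcal/mol too high.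

Is that the one possible count? The separated molecules are one starting point. The path itself opens at a minimum, the complex of the two partners, and this offers a second one. Measured from that complex, the step has a barrier of 17.0 kcal/mol in electronic energy above the complex of the two partners at ωB97M-V/def2-TZVP//B3LYP-D3(BJ)/ma-def2-SVP (with p functions on hydrogen) in a conductor-like polarizable continuum model of acetonitrile. The gap between the two zeros can also be read at the level that produced the geometries: counted from the complex of the two partners the barrier in electronic energy at B3LYP-D3(BJ)/ma-def2-SVP (with p functions on hydrogen) in a conductor-like polarizable continuum model of acetonitrile is 2.2 kcal/mol higher than counted from the separated molecules. Keep basis-set superposition in mind: with a double-zeta basis, partners that sit close use each other's basis functions, so the complex and the saddle point both come out a few kcal/mol too low relative to the separated molecules.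

What happens when the method alone is changed and the structures stay as they are? Here the same saddle point is seen through five methods: keeping the structures of the saddle point and of the minima on both sides as B3LYP-D3(BJ)/ma-def2-SVP (with p functions on hydrogen) gave them, the barrier in electronic energy above the separated molecules in a conductor-like polarizable continuum model of acetonitrile is 6.1 kcal/mol at B3LYP-D3(BJ)/ma-def2-SVP (with p functions on hydrogen), 9.0 kcal/mol at B3LYP-D3(BJ)/def2-TZVP, 13.2 kcal/mol at PBE0-D3(BJ)/def2-TZVP, 14.8 kcal/mol at ωB97X-D/def2-TZVP and 15.2 kcal/mol at ωB97M-V/def2-TZVP.

Where does the step lead? The path ends with a reaction energy of -19.0 kcal/mol in electronic energy between the minima at the two ends of the path at ωB97M-V/def2-TZVP//B3LYP-D3(BJ)/ma-def2-SVP (with p functions on hydrogen) in a conductor-like polarizable continuum model of acetonitrile. The same two minima show a reaction energy of -26.4 kcal/mol in electronic energy between the minima at the two ends of the path at B3LYP-D3(BJ)/ma-def2-SVP (with p functions on hydrogen) in a conductor-like polarizable continuum model of acetonitrile. The separated species have a reaction energy of -14.5 kcal/mol in electronic energy between the separate, relaxed molecules of the two sides at ωB97M-V/def2-TZVP//B3LYP-D3(BJ)/ma-def2-SVP (with p functions on hydrogen) in a conductor-like polarizable continuum model of acetonitrile. The blind forecast of -10.0 kcal/mol for the reaction energy in electronic energy between the separate, relaxed molecules of the two sides at ωB97M-V/def2-TZVP//B3LYP-D3(BJ)/ma-def2-SVP (with p functions on hydrogen) in a conductor-like polarizable continuum model of acetonitrile was 4.5 kcal/mol too high.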